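How far does the barrier of the step `COc1ccc([N:4]=[N+:8]=[N-:7])cc1.C[C:5]#[CH:2]>>COc1ccc(-[n:4]2[n:8][n:7][cH:2][c:5]2C)cc1` differ from level to level when one set of structures serves for all of them?

At the saddle point the reacting atoms form a ring of five atoms: N4, N8, N7, C2 and C5. N4, N8 and N7 are the three nitrogens of the azide `COc1ccc([N:4]=[N+:8]=[N-:7])cc1`, and N4 carries the aromatic ring with its methoxy group. C5 and C2 are the two alkyne carbons of `[CH:2]#[C:5]C`: C5 carries the methyl group and C2 carries the hydrogen. Two bonds form, N4-C5 and N7-C2, and the product `COc1ccc(-n2nncc2C)cc1` has the methyl group on the carbon next to the substituted nitrogen. The step drawn here, read from left to right, is a 1,3-dipolar cycloaddition of an azide to an alkyne.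

The saddle point and the minima on both sides were optimised at B3LYP-D3(BJ)/def2-SVP, and every other level is a single point on those structures. What does each change of level do to the barrier, and by how much? Unless something else is named, an energy here is an electronic energy at B3LYP-D3(BJ)/def2-SVP in the gas phase and a barrier is counted from the separated molecules.

The first single point keeps the basis set and changes the functional: from B3LYP-D3(BJ)/def2-SVP to PBE0-D3(BJ)/def2-SVP//B3LYP-D3(BJ)/def2-SVP the barrier, counted from the separated molecules, moves by 0.0 kcal/mol: the two values count as about the same; both barriers are in electronic energy in the gas phase. The other two change functional and basis set at once. For the first of them, from B3LYP-D3(BJ)/def2-SVP to ωB97M-V/def2-TZVP//B3LYP-D3(BJ)/def2-SVP the barrier, counted from the separated molecules, rises by 5.7 kcal/mol; both barriers are in electronic energy in the gas phase. For the second, from B3LYP-D3(BJ)/def2-SVP to ωB97X-D/def2-TZVP//B3LYP-D3(BJ)/def2-SVP the barrier, counted from the separated molecules, rises by 7.4 kcal/mol; both barriers are in electronic energy in the gas phase.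

How high is the barrier itself at each level? Taken in the same sequence, the geometry's own level gives a barrier that comes to 14.5 kcal/mol above the separated molecules, in electronic energy at B3LYP-D3(BJ)/def2-SVP in the gas phase. The first single point has a barrier that comes to 14.5 kcal/mol above the separated molecules, in electronic energy at PBE0-D3(BJ)/def2-SVP//B3LYP-D3(BJ)/def2-SVP in the gas phase. Next stands a barrier that comes to 20.2 kcal/mol above the separated molecules, in electronic energy at ωB97M-V/def2-TZVP//B3LYP-D3(BJ)/def2-SVP in the gas phase. The last of the set has a barrier that comes to 21.9 kcal/mol above the separated molecules, in electronic energy at ωB97X-D/def2-TZVP//B3LYP-D3(BJ)/def2-SVP in the gas phase.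

What separates the two ends of the step, the azide and the alkyne on one side and the product on the other? The geometry's own level has a reaction energy that comes to -70.2 kcal/mol between the separate, relaxed molecules of the two sides, in electronic energy at B3LYP-D3(BJ)/def2-SVP in the gas phase. The first single point has a reaction energy that comes to -79.3 kcal/mol between the separate, relaxed molecules of the two sides, in electronic energy at PBE0-D3(BJ)/def2-SVP//B3LYP-D3(BJ)/def2-SVP in the gas phase. Next stands a reaction energy that comes to -71.4 kcal/mol between the separate, relaxed molecules of the two sides, in electronic energy at ωB97M-V/def2-TZVP//B3LYP-D3(BJ)/def2-SVP in the gas phase. The last of the set has a reaction energy that comes to -70.3 kcal/mol between the separate, relaxed molecules of the two sides, in electronic energy at ωB97X-D/def2-TZVP//B3LYP-D3(BJ)/def2-SVP in the gas phase.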